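`C#C/[C:1](C)=[CH:7]\[NH:6]C(=C)N`

Which bonds have to be made and broken among C1, C7 and N6 in `C#C/[C:1](C)=[CH:7]\[NH:6]C(=C)N>>C#C[C@:1]1(C)[CH-:7][N@@H+:6]1C(=C)N`? In this step a carbon-nitrogen bond forms and a carbon-carbon double bond becomes a single bond; the steps of its class, steps that start from one molecule, taken from a public data set and computed anew, all share this pattern of bonds between the same elements. Membership goes by the changing bonds and by which of them share an atom, not by what else the molecule bears; the largest member has 10 non-hydrogen atoms.

What stands at these atoms in the reactant? It is a single open-chain molecule with no ring. C1 is an alkene carbon that bears a methyl group and an ethynyl group, and its double bond runs to C7. C7 bears one hydrogen and is joined to N6. N6 bears one hydrogen and a carbon that carries an amino group and a terminal methylene group, the two making up an aminovinyl group on the nitrogen.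

Which changes does the drawing demand? N6-C1 forms, a new bond from the nitrogen to the carbon with the methyl and ethynyl groups. C1-C7 drops to a single bond.

What is new in the product? The new bond closes a three-membered ring of C1, C7 and N6. C1 is now a saturated ring carbon, drawn with a defined configuration, and it bears no hydrogen. C7 bears one hydrogen and a formal negative charge. N6 bears a formal positive charge and is also drawn with a defined configuration. The two formal charges stand on neighbouring ring atoms, and the molecule as a whole is neutral.

On geometries from B3LYP-D3(BJ)/def2-SVP throughout: electronic energies in the gas phase, with barriers from the minimum at the reactant end of the path.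

The barrier of this step: 84.0 kcal/mol at B3LYP/def2-SVP; 83.8 kcal/mol at B3LYP-D3(BJ)/def2-SVP; the move, -0.2 kcal/mol. Of its class 96 steps are computed alike: for them that move has a median of -0.4 kcal/mol, and eight of ten lie between -1.3 kcal/mol and +0.4 kcal/mol: this step lies inside that span. A small median move, -0.4 kcal/mol: the allowance is what to mind; what carries over to a next step computed alike is the barrier at B3LYP/def2-SVP plus the class's median, with an allowance of 0.9 kcal/mol, as an estimate of the barrier at B3LYP-D3(BJ)/def2-SVP: the sum lay that near in eight of ten or more of the steps counted. Taken as it is, this step's barrier at B3LYP/def2-SVP misses the one at B3LYP-D3(BJ)/def2-SVP by 0.2 kcal/mol; the class's median added gives a sum of 83.6 kcal/mol, 0.2 kcal/mol away: within the allowance. The 96 steps counted include this step.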